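Question: how does the five-membered ring `C[N:2]1[NH:4][O:3][CH:1](O)[CH2:7]1` split into `O[CH:1]=[CH2:7]` and `C/[N:2]=[NH+:4]\[O-:3]`, where on the path does the transition state lie, and how high is the barrier?

The answer starts from the groups on the reacting atoms. C1 carries a hydroxyl group and is bonded to the ring oxygen O3 and to the methylene carbon C7. C7 bears only hydrogens and is joined to N2, which carries a methyl group. N4 stands between N2 and O3 and bears one hydrogen. Two ring bonds are at stake: C7-N2 breaks and C1-O3 breaks. C1-C7 rises to a double bond, which gives the enol. N2-N4 rises to a double bond in the three-atom fragment, drawn with a positive formal charge on N4 and a negative one on O3. The five reacting atoms make up the ring of the transition state.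

From the structures alone a forecaster worked out four things. The forecaster reasoned that the lone pair of the hydroxyl oxygen could steady a positive charge growing on C1. It reasoned that O3 could take up the electrons of the stretching bond. The other cleavage would, to the forecaster, leave charge on an unsubstituted methylene and on a nitrogen with nothing to steady it. The carbon-oxygen bond was therefore expected to change before the carbon-nitrogen bond. The forecaster argued that trading two single bonds for a charge-separated fragment should cost energy, so the transition state should be late. The forecaster thought the weak bonding around the nitrogen and oxygen atoms and the hydroxyl group would keep the barrier from being extreme. It expected one continuous stage with no intermediate between the two cleavages.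

Two conventions come next. For the energies, the level is B3LYP-D3(BJ)/def2-SVP in the gas phase and the energies are given in electronic energy, unless something else is named; a barrier is counted from the minimum at the reactant end of the path. For the bonds, by bond order is meant the Wiberg bond order in the IAO basis.

Now the path, from the reactant end. The things to look at on the climb are the two ring bonds that are to break, their lengths and their bond orders. 26% into the stretch of the path in which the bonds change, the electronic energy at B3LYP-D3(BJ)/def2-SVP in the gas phase stands at 27.8 kcal/mol above the minimum at the reactant end of the path; C7-N2 is 1.72 Å long (bond order 0.84), C1-O3 is 1.78 Å long (0.69).

Where is the top? The calculation places it as follows: the transition state lies at 54% of the stretch of the path in which the bonds change. On the position: the blind forecast that the transition state would be late does not hold: judged by how far the bond changes have come, the transition state is central.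

How high is the top? The calculation gives a 43.1 kcal/mol barrier in electronic energy above the minimum at the reactant end of the path at B3LYP-D3(BJ)/def2-SVP in the gas phase. The second level, on the same geometries, gives a 51.4 kcal/mol barrier in electronic energy above the minimum at the reactant end of the path at ωB97M-V/def2-TZVP//B3LYP-D3(BJ)/def2-SVP in the gas phase. On the height: the blind forecast of 30.0 kcal/mol for the barrier in electronic energy above the minimum at the reactant end of the path at B3LYP-D3(BJ)/def2-SVP in the gas phase came out 13.1 kcal/mol too low.

Do the two bonds go one by one? For the carbon-nitrogen bond, C7-N2 is half changed at 51% of the stretch of the path in which the bonds change. For the carbon-oxygen bond, C1-O3 is half changed at 44% of that stretch. On the sequence: the blind forecast that C1-O3 would change before C7-N2 along the path has the numbers leaning for it: they put C1-O3 ahead, though not by enough on every measure for a firm call. On the shape of the path: the forecast that the path would run in one stage holds: the path has a single stage.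

What remains is the product end, where the same two distances tell how the enol and the three-atom fragment stand to each other. 96% into the stretch of the path in which the bonds change, the electronic energy at B3LYP-D3(BJ)/def2-SVP in the gas phase stands at 27.8 kcal/mol above the minimum at the reactant end of the path; C7-N2 is 2.56 Å long (bond order 0.06), C1-O3 is 2.43 Å long (0.06).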